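Let us put the step on the board: `CN(C)[C@H]1C[C@H:7]2[CH:8]=[N:2][C@@H:5]1[N:4]=[N:1]2>>CN(C)[C@H]1C[CH:7]=[CH:8][N:2]=[CH:5]1.[N:1]#[N:4]`. The forecaster thought at once of the azo bridge and reasoned that it should leave as dinitrogen.

The step drawn here, read from left to right, is a retro-Diels-Alder loss of dinitrogen from the bicyclic adduct of an azine and an alkene.

We read the drawing slowly, with the labels beside each atom. N1 and N4 share a double bond and span C7 and C5. On the other side of the cage, N2 carries a double bond to C8. The carbon with the dimethylamino group stands next to C5, and a methylene links that carbon to C7. Without the bridge, the skeleton is a six-membered ring holding one nitrogen, and that ring stays in the product `CN(C)[C@@H]1[CH:5]=[N:2][CH:8]=[CH:7]C1`, while the bridge departs as `[N:1]#[N:4]`. Two bonds break, C7-N1 and N4-C5. C7-C8 rises to a double bond, and so does C5-N2, while N2-C8 drops to a single bond. The N1-N4 bond ends as the triple bond of dinitrogen.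

So much for the drawing. Now we go through the forecaster's reasoning, one thought at a time. The forecaster reasoned that the driving force would be large. Dinitrogen was thought to be an extraordinarily stable fragment to lose. The opening of the cage should add to the drive, and the new conjugation between the carbon-carbon double bond and the imine should add to it as well. The forecaster concluded that a step so strongly downhill should have an early transition state. Both breaking bonds would be stretched there and would still be unsevered. The forecaster mistakenly took the N2-C8 double bond, which is isolated between saturated carbons, to be conjugated already, and argued that this should lower the energy of the developing diene. The forecaster inferred a free-energy barrier from these thoughts. On the two lengths, the forecaster reasoned that the dimethylamino group beside C5 could stabilise developing positive character, which is probably mistaken, since a saturated carbon separates that group from C5. The forecaster also thought, wrongly, that the group should push electron density toward the C5-N2 bond; the group is not conjugated with that bond, and inductively it withdraws. The forecaster expected N4-C5 to be the longer of the two at the transition state, with C7-N1 on the more hydrocarbon-like side of the cage.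

We want three things from the calculation: the breaking lengths, the distance the bond orders have travelled, and the height of the barrier. We take them in that order. The path runs in one stage. We write the two breaking bonds on the board, and the optimised cage supplies C7-N1 measuring 1.52 Å at the reactant end of the path and N4-C5 measuring 1.51 Å.

Up at the saddle point we find C7-N1 measuring 1.87 Å at the transition state. The forecast of 2.05 Å for C7-N1 is 0.18 Å longer than the calculated value. The partner bond on the board has N4-C5 measuring 1.78 Å. The forecast of 2.20 Å for N4-C5 is 0.42 Å longer than the calculated value. Side by side, N4-C5 at the transition state, 1.78 Å, is shorter than C7-N1, 1.87 Å. The blind forecast that N4-C5 would be the longer bond does not hold.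

Lengths alone leave the question of how far the bonding has travelled, and for that we need a yardstick: the charges are IAO charges and the bond orders are of Wiberg's kind, in the IAO basis, at B3LYP-D3(BJ)/def2-SVP. The two breaking bonds appear with C7-N1 with a bond order of 0.55 at the transition state and N4-C5 with a bond order of 0.60. Around the ring we read C7-C8 with a bond order of 1.26, C5-N2 with a bond order of 1.27 and N2-C8 with a bond order of 1.57. The departing pair of nitrogens has N1-N4 with a bond order of 2.34. Let us turn these into progress along the change. C7-N1 stands at 41% of its change in bond order, and N4-C5 stands at 35% of its change in bond order. The two breaking bonds have made 38% of their change in bond order on average, with a synchronicity of 0.93 at the transition state. The blind forecast that the transition state would be early holds: the saddle point is early.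

Energy comes at the end of our list, and we fix the convention on the board: barriers are counted from the minimum at the reactant end of the path; unless something else is named they are given in free energy (low modes after Grimme, 1 atm), in the gas phase, at ωB97M-V/def2-TZVP//B3LYP-D3(BJ)/def2-SVP. The path ends with a reaction energy in free energy (low modes after Grimme, 1 atm) between the minima at the two ends of the path at ωB97M-V/def2-TZVP//B3LYP-D3(BJ)/def2-SVP in the gas phase that comes to -42.6 kcal/mol.

We put a continuum around the cage for a moment, and going from the gas phase to the SMD (solvation model based on density) continuum model of toluene at B3LYP-D3(BJ)/def2-SVP, in electronic energy, raises the barrier, counted from the reactant at its lowest located minimum, by 1.4 kcal/mol. The second continuum medium supplies a companion figure: going from the gas phase to the SMD (solvation model based on density) continuum model of acetonitrile at B3LYP-D3(BJ)/def2-SVP, in electronic energy, raises the barrier, counted from the reactant at its lowest located minimum, by 2.7 kcal/mol.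

Back to the bare molecule and the functionals on our list. The barrier in free energy (low modes after Grimme, 1 atm) above the minimum at the reactant end of the path in the gas phase, always with the saddle point and the minima on both sides as optimised at B3LYP-D3(BJ)/def2-SVP, comes to 5.1 kcal/mol at B3LYP-D3(BJ)/def2-SVP, 7.8 kcal/mol at M06-2X/6-31G(d), 8.8 kcal/mol at PBE0-D3(BJ)/def2-SVP, 8.7 kcal/mol at ωB97X-D/6-311+G(d,p) and 8.2 kcal/mol at ωB97M-V/def2-TZVP. The blind forecast of 21.0 kcal/mol for the barrier in free energy (low modes after Grimme, 1 atm) above the minimum at the reactant end of the path at ωB97M-V/def2-TZVP//B3LYP-D3(BJ)/def2-SVP in the gas phase lies 12.8 kcal/mol over the calculated value.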